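`CO[C@@H:1]1[C:4](=O)[CH:3]=[C:6]1O[Si](C)(C)C>>CO/[CH:1]=[C:6](/O[Si](C)(C)C)[CH:3]=[C:4]=O`

`CO[C@@H:1]1[C:4](=O)[CH:3]=[C:6]1C1CC1>>CO/[CH:1]=[C:6](/C1CC1)[CH:3]=[C:4]=O`

The pair shown is made of two reactions of a single class: from left to right as drawn, an electrocyclic ring opening of a cyclobutenone to a vinylketene each time.

Common to the trimethylsiloxy member and the cyclopropyl member: the left-hand side is a four-membered carbon ring holding a ketone and one ring double bond, with a methoxy group on its saturated carbon. Going round that ring with labels, C1 carries the methoxy group and a hydrogen, C4 is the ketone carbon, C3 carries a hydrogen, and C6 closes the ring back to C1. The right-hand side no longer has that ring: it is an open vinylketene chain running from the methoxy group through C1, C6 and C3 to C4 and its oxygen. C4-C1 breaks, and that is the one bond gone. C6-C1 rises to a double bond. C4-C3 rises to a double bond, which leaves C4 as the ketene carbon. C3-C6 drops to a single bond. The one group that changes sits on C6: a trimethylsiloxy group bound through its oxygen in one member, a cyclopropyl group bound through a ring carbon in the other. C6 is itself an atom whose bonds change, so on both sides the group stands directly on such an atom: on a ring carbon at the left, on the chain carbon between C1 and C3 at the right.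

Structures are not part of the comparison: reactants and products are the gas-phase ones in both media; only the medium changes; the reaction energies stay electronic and at B3LYP-D3(BJ)/def2-SVP; both reaction energies are defined alike: the difference between the reactant and the product, each at its lowest located minimum, with the left-hand side subtracted; two reaction energies within 1.0 kcal/mol of each other are too close to call; otherwise the more negative one is named as the lower.

In the gas phase the reaction energy of the trimethylsiloxy member is 3.7 kcal/mol and that of the cyclopropyl member -4.7 kcal/mol, so that the cyclopropyl member lies 8.4 kcal/mol lower.

The reaction energies in a conductor-like polarizable continuum model of acetonitrile are 5.5 kcal/mol (the trimethylsiloxy member) and -2.1 kcal/mol (the cyclopropyl member): a difference of 7.6 kcal/mol, and the cyclopropyl member lies lower.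

On paper, the cyclopropyl member's reaction forwards and the trimethylsiloxy member's backwards add up to an exchange, whose energy is the cyclopropyl member's reaction energy less the trimethylsiloxy member's.

As the medium changes, the trimethylsiloxy member's reaction energy shifts by +1.8 kcal/mol, the cyclopropyl member's by +2.6 kcal/mol; the difference reads -8.4 kcal/mol in the gas phase and -7.6 kcal/mol in the conductor-like model of acetonitrile and so changes by 0.8 kcal/mol.

The count for this class covers 275 pairs built from 256 reactions: 0.5 kcal/mol is the median size of a difference's change, 1.8 kcal/mol that of a reaction energy's shift; in eight pairs out of ten the change is 1.0 kcal/mol or less; for the 198 pairs that can be ranked in the gas phase, the ranking in the conductor-like model of acetonitrile is the same in 184, reversed in none and too close to call in 14; this pair was itself counted.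

If a further pair from the class is to be judged, take the difference as it stands in the gas phase and use that value in the conductor-like model of acetonitrile: eight pairs out of ten stay within 1.0 kcal/mol; in 184 of the 198 ranked pairs the lower member stays the same; single reaction energies are shifted at least twice as much, 1.8 kcal/mol against 0.5 kcal/mol in the median; agreement between the two settings is counted; the accuracy of the continuum model is a separate matter.

For this pair the rule is off by 0.8 kcal/mol, a miss within the 1.0 kcal/mol that covers eight pairs in ten; the ranking is the same both times: the cyclopropyl member lies lower in the gas phase and in the conductor-like model of acetonitrile.

How often such an estimate holds was counted on some computed cases of the class; for further cases it may hold less often.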